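What barrier does the step `CNC(=O)[c:1]1[cH:10][cH:9][c:11]([O:5][CH2:4]/[CH:2]=[CH:6]/C)[cH:3][cH:8]1>>CNC(=O)[C:1]1=[CH:10][C@@H:9]([C@H:6](C)[CH:2]=[CH2:4])[C:11](=[O:5])[CH:3]=[CH:8]1` have, how long are its two main changing bonds at the transition state, and where does that transition state stand on the path?

The forecaster thought that giving up the benzene ring would be the costly part of this shift. As drawn, from left to right, this step is a Claisen-type [3,3]-sigmatropic rearrangement of an allyl vinyl or allyl aryl ether, sulfide or amine.

In the reactant, O5 joins the ring carbon C11 to the methylene carbon C4. C4 is bonded to C2, C2 is double-bonded to C6, and C6 carries a methyl group. C9 is a ring carbon next to C11, and the amide group sits on C1, para to C11 in the six-membered ring. In the product, C9 is bonded to C6, C11 is a carbonyl carbon, and C4 is the methylene end of a vinyl group. So O5-C4 breaks and C9-C6 forms. C11-O5 rises to a double bond, C4-C2 rises to a double bond, and C2-C6 drops to a single bond.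

The forecaster reasoned that losing the ring would make this step dearer than a shift with no ring to lose. It reasoned that the amide group on C1 would do little for the allyl part or for the new carbonyl. It concluded that this group would leave the barrier near that of a plain allyl aryl ether. The forecaster thought the methyl group on C6 would add a small cost and bring a small stabilisation, and that the two would roughly cancel. The forecaster reasoned that the cost of losing the ring would push the saddle point slightly toward bond breaking. The carbon-oxygen bond should then be clearly stretched, and the new carbon-carbon bond should still be long. The forecaster judged that both bonds would be changed to about the same degree, so the transition state should be central.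

For the energies, energies are given in electronic energy at ωB97M-V/def2-TZVP//B3LYP-D3(BJ)/def2-SVP in the gas phase and a barrier is counted from the minimum at the reactant end of the path, unless something else is named. The step carries a 14.2 kcal/mol reaction energy in electronic energy between the minima at the two ends of the path at ωB97M-V/def2-TZVP//B3LYP-D3(BJ)/def2-SVP in the gas phase. The calculation gives a barrier that comes to 39.5 kcal/mol in electronic energy above the minimum at the reactant end of the path at ωB97M-V/def2-TZVP//B3LYP-D3(BJ)/def2-SVP in the gas phase. The blind forecast of 33.5 kcal/mol for the barrier in electronic energy above the minimum at the reactant end of the path at ωB97M-V/def2-TZVP//B3LYP-D3(BJ)/def2-SVP in the gas phase turned out 6.0 kcal/mol too low.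

The saddle point has a single imaginary frequency of 318i cm-1. C9-C6 makes up 56% of the stretching of the two forming and breaking bonds in the imaginary mode, and O5-C4 makes up 44% of the stretching of the two forming and breaking bonds in the imaginary mode.

The forming bond has C9-C6 measuring 1.58 Å at the product end of the path and C9-C6 measuring 2.24 Å at the transition state. For this distance, the forecast of 2.25 Å for C9-C6 turned out 0.01 Å too long, which counts as a hit. The breaking bond starts with O5-C4 measuring 1.42 Å at the reactant end of the path and reaches O5-C4 measuring 2.25 Å at the transition state. The forecast of 2.05 Å for O5-C4 turned out 0.20 Å too short.

How far the bonds have changed is the remaining question, and bond orders are Wiberg bond orders in the IAO basis and charges are IAO charges, at B3LYP-D3(BJ)/def2-SVP. The optimised saddle point has a C9-C6 bond order of 0.35 at the transition state beside an O5-C4 bond order of 0.22. Around the six-atom ring, the same structure shows a C11-O5 bond order of 1.50, a C4-C2 bond order of 1.58 and a C2-C6 bond order of 1.36. In the carbon ring, it shows a C9-C10 bond order of 1.29, a C10-C1 bond order of 1.50 and a C8-C3 bond order of 1.61. For the oxygen, the computed charges are O5 with a charge of -0.33 e at the reactant end of the path and O5 with a charge of -0.46 e at the transition state.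

C9-C6 stands at 38% of its change in bond order, and O5-C4 stands at 76% of its change in bond order. That gap is wider than the forecaster expected in guessing that both bonds would be changed to about the same degree. At the transition state, O5-C4 is further along than C9-C6, and along the path C9-C6 lags behind O5-C4. The path has a single stage. On average the two forming and breaking bonds stand at 57% of their change in bond order at the transition state. On the position of the transition state, the blind forecast that the transition state would be central holds: the saddle point is central.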